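Student: Which bonds have to be made and broken in `[CH2:6]=[S+:4][O-:5].C[C:9](C)=[CH:2]C(F)(F)F>>C[C:9]1(C)[CH2:6][S:4][O:5][C@@H:2]1C(F)(F)F`?

Tutor: The bonds to make are C6-C9 and O5-C2; C6-S4 drops to a single bond, and C9-C2 drops to a single bond. The step drawn here, read from left to right, is a 1,3-dipolar cycloaddition of a sulfine (a thiocarbonyl oxide) to an alkene. On the left stands the sulfine `[CH2:6]=[S+:4][O-:5]`: its methylene carbon C6 is doubly bonded to S4, which carries the positive formal charge, and S4 also holds O5, which carries the negative one. Beside it stands the alkene `C[C:9](C)=[CH:2]C(F)(F)F`: C9 bears two methyl groups, and C2 bears one hydrogen and the trifluoromethyl group. On the right stands `C[C:9]1(C)[CH2:6][S:4][O:5][C@@H:2]1C(F)(F)F`, a single molecule with a five-membered ring made of C9, C6, S4, O5 and C2, and with no formal charge on S4 or O5. In this ring, sulfur sits between C6 and O5. C2 is drawn as a stereocentre, with O5, C9, the trifluoromethyl group and a hydrogen around it. C9 has four carbon neighbours: C6, C2 and the two methyl carbons.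

Reaction energies are differences between the separate, relaxed molecules of the two sides; one set of geometries, optimised at B3LYP-D3(BJ)/def2-SVP, serves both levels; the comparison is of electronic energies in the gas phase. This step's reaction energy reads -43.3 kcal/mol at B3LYP-D3(BJ)/def2-SVP and -33.4 kcal/mol at ωB97M-V/def2-TZVP: the reaction energy shifts by +9.9 kcal/mol. Over 512 counted steps of this class, the median shift is +8.1 kcal/mol, with eight of ten between +6.5 kcal/mol and +9.6 kcal/mol; this step is among those counted and lies over that span. With a further step of this class in hand, add 8.1 kcal/mol to the value at B3LYP-D3(BJ)/def2-SVP, and the result estimates that step's reaction energy at ωB97M-V/def2-TZVP; 1.6 kcal/mol is the margin, that span's farthest reach from its median; the margin is on the shift between the two levels alone, not on how accurate either level is. On this step: -43.3 kcal/mol plus 8.1 kcal/mol gives -35.2 kcal/mol; the calculation at ωB97M-V/def2-TZVP has -33.4 kcal/mol; the two values lie 1.8 kcal/mol apart, outside the margin.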